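`O=[C:8]=[NH:4].C=[C:9]=[CH:7][CH3:3]`

The bonds of this step change within a ring of six reacting atoms at the saddle point, joined in the sequence C8, C9, C7, C3, H3 and N4: `O=[C:8]=[NH:4].C=[C:9]=[CH:7][CH3:3]>>C=[C:9]([C:8](=O)[NH2:4])[CH:7]=[CH2:3]`. The class of this step gathers steps that start from two molecules, drawn from a public data set and recomputed at one level, in each of which, as here, a carbon-carbon bond forms, a hydrogen-nitrogen bond forms, a carbon-hydrogen bond breaks, a carbon-carbon single bond becomes a double bond, a carbon-carbon double bond becomes a single bond and a carbon-nitrogen double bond becomes a single bond. The class takes in which changing bonds share an atom and leaves out all else in a structure; in size the members go up to 10 non-hydrogen atoms. One molecule, `[NH:4]=[C:8]=O`, is isocyanic acid: C8 stands between N4 and an oxygen atom, with a double bond to each, and N4 carries one hydrogen. The other molecule, `C=[C:9]=[CH:7][CH3:3]`, is an allene with a methyl group at one end. Its central carbon C9 has a double bond to an unsubstituted methylene end and a double bond to C7. C7 bears one hydrogen and the methyl carbon C3, and H3 is one of the three hydrogens on C3. The C8-C9 bond forms and links the central carbon of one molecule to the central carbon of the other. The C3-H3 bond breaks and the N4-H3 bond forms, which places H3 on nitrogen. C9-C7 drops to a single bond, C7-C3 rises to a double bond, and C8-N4 drops to a single bond. The product `[CH2:3]=[CH:7][C:9](=C)[C:8]([NH2:4])=O` is a conjugated diene with a primary amide group on C9: C8 is the amide carbon, N4 now bears two hydrogens, and C3 is a new methylene end. One level throughout, B3LYP-D3(BJ)/def2-SVP, geometries and harmonic frequencies included; 298.15 K, ideal gases at 1 atm each; in this class two molecules meet at the saddle point; each barrier is taken from the separated molecules. From electronic to Gibbs free energy a barrier adds three changes: zero-point energy, thermal enthalpy, and entropy times minus the temperature. This step's barrier goes from 32.8 kcal/mol in electronic energy to 44.7 kcal/mol in free energy: by +11.9 kcal/mol. The entropy term alone comes to +13.1 kcal/mol: at the saddle point two molecules move as one unit, and free motion has turned into vibration. +11.7 kcal/mol is the median correction over 34 of the class's steps, and +10.7 kcal/mol to +12.2 kcal/mol holds four in five of them; the step told here lies inside that range. With only the electronic barrier of a further step in hand: add 11.7 kcal/mol, keep 1.0 kcal/mol as margin; at least four of five counted steps lay inside. Applied here the rule yields 44.5 kcal/mol, the calculation 44.7 kcal/mol; that leaves 0.2 kcal/mol, which is inside the margin. B3LYP-D3(BJ)/def2-SVP puts this step's electronic barrier too low: on the same geometries ωB97M-V/def2-TZVP gives 41.1 kcal/mol.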